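The bonds to make and break are read off `C[C:8]1=[CH:3]CC[CH:1]=[CH:5]1.C1COC([CH:9]=[O:6])O1>>C[C:8]1=[CH:5][C@H:1]2CC[C@@H:3]1[C@@H:9](C1OCCO1)[O:6]2`. C3-C9 forms between the ring carbon C3 and the carbonyl carbon C9. C1-O6 closes between the ring carbon C1 and the carbonyl oxygen O6. No bond is drawn as breaking apart.

What happens to the bonds already there? The six-membered ring with the methyl group on C8 holds the double bonds C3-C8 and C5-C1, joined through C8-C5. The other molecule brings the double bond C9-O6, and C9 carries a five-membered ring with two oxygen atoms. C3-C8 drops to a single bond, C5-C1 drops to a single bond, C9-O6 drops to a single bond, and C8-C5 rises to a double bond.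

As drawn, from left to right, this step is a hetero-Diels-Alder reaction of a diene with a heterodienophile.

Where was the saddle point found? It and the minima on both sides were optimised at B3LYP-D3(BJ)/def2-SVP. At the saddle point the reacting atoms form a ring of six atoms, and the shape is endo. Every other level here is a single point on those geometries. How high is the barrier at each level, and how far does each number stand from the one at the geometry's own level?

For the energies that come next, the level is B3LYP-D3(BJ)/def2-SVP in the gas phase, the energies are given in electronic energy and a barrier is counted from the separated molecules, unless something else is named. The step has a barrier of 9.2 kcal/mol at B3LYP-D3(BJ)/def2-SVP in the gas phase, in electronic energy, above the separated molecules.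

What do the single points give? Taking them one by one, the step has a barrier of 19.2 kcal/mol at B3LYP/6-31G(d)//B3LYP-D3(BJ)/def2-SVP in the gas phase, in electronic energy, above the separated molecules. The same structures carry a barrier of 15.1 kcal/mol at B3LYP-D3(BJ)/def2-TZVP//B3LYP-D3(BJ)/def2-SVP in the gas phase, in electronic energy, above the separated molecules. Next in line stands a barrier of 12.2 kcal/mol at PBE0-D3(BJ)/def2-TZVP//B3LYP-D3(BJ)/def2-SVP in the gas phase, in electronic energy, above the separated molecules. The last of the single points brings a barrier of 16.8 kcal/mol at M06-2X/def2-TZVP//B3LYP-D3(BJ)/def2-SVP in the gas phase, in electronic energy, above the separated molecules.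

Now the reaction energies, in the same order. The step has a reaction energy of -27.5 kcal/mol at B3LYP-D3(BJ)/def2-SVP in the gas phase, in electronic energy, between the separate, relaxed molecules of the two sides. The single points begin with a reaction energy of -17.0 kcal/mol at B3LYP/6-31G(d)//B3LYP-D3(BJ)/def2-SVP in the gas phase, in electronic energy, between the separate, relaxed molecules of the two sides. Then comes a reaction energy of -18.6 kcal/mol at B3LYP-D3(BJ)/def2-TZVP//B3LYP-D3(BJ)/def2-SVP in the gas phase, in electronic energy, between the separate, relaxed molecules of the two sides. The next entry is a reaction energy of -28.8 kcal/mol at PBE0-D3(BJ)/def2-TZVP//B3LYP-D3(BJ)/def2-SVP in the gas phase, in electronic energy, between the separate, relaxed molecules of the two sides. The last is a reaction energy of -26.6 kcal/mol at M06-2X/def2-TZVP//B3LYP-D3(BJ)/def2-SVP in the gas phase, in electronic energy, between the separate, relaxed molecules of the two sides.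

How far, then, does each barrier stand from the one at the geometry's own level? For the first single point, set against B3LYP-D3(BJ)/def2-SVP, B3LYP/6-31G(d)//B3LYP-D3(BJ)/def2-SVP raises the barrier, counted from the separated molecules, by 10.0 kcal/mol; both barriers are in electronic energy in the gas phase. For the second, set against B3LYP-D3(BJ)/def2-SVP, B3LYP-D3(BJ)/def2-TZVP//B3LYP-D3(BJ)/def2-SVP raises the barrier, counted from the separated molecules, by 5.9 kcal/mol; both barriers are in electronic energy in the gas phase. For the third, set against B3LYP-D3(BJ)/def2-SVP, PBE0-D3(BJ)/def2-TZVP//B3LYP-D3(BJ)/def2-SVP raises the barrier, counted from the separated molecules, by 3.0 kcal/mol; both barriers are in electronic energy in the gas phase. For the fourth, set against B3LYP-D3(BJ)/def2-SVP, M06-2X/def2-TZVP//B3LYP-D3(BJ)/def2-SVP raises the barrier, counted from the separated molecules, by 7.6 kcal/mol; both barriers are in electronic energy in the gas phase.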